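Exam question: trace the reaction of the two species drawn below along its path, and state where its transition state lies and how high its barrier stands.

Answer: at the reactant end of the path stand the two species on the left of this reaction, with every bond as drawn: `C=C/[CH:6]=[N+:3](/C)[CH2-:5].C/[CH:7]=[CH:8]\CO>>C=C[C@@H:6]1[N:3](C)[CH2:5][C@@H:8](CO)[C@H:7]1C`. As drawn, from left to right, this step is a 1,3-dipolar cycloaddition of an azomethine ylide to an alkene.

In the ylide, C5, N3 and C6 form a chain of three atoms with N3 in the middle. N3 carries a methyl group and a positive formal charge, C5 is a methylene end with a negative formal charge, and C6 is double-bonded to N3 and carries the vinyl group. In the alkene, C7 carries a methyl group and C8 a hydroxymethyl group, drawn cis across the double bond C7-C8.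

Two bonds form: C6-C7 joins one end of the chain to the alkene, and C5-C8 joins the other end. C6-N3 drops to a single bond, and C7-C8 drops to a single bond. The product holds a five-membered ring of N3, C5, C8, C7 and C6, with stereocentres at C6, C7 and C8, and N3 and C5 carry no formal charge there.

In the calculation the transition state is endo, with the methyl group on the alkene as reference, and the reacting atoms form a ring of five atoms. The path has a single stage.

Two conventions apply from here on. What follows is electronic energy at B3LYP-D3(BJ)/def2-SVP in the gas phase, with each barrier counted from the complex of the two partners, wherever nothing else is named. By bond order is meant the Wiberg bond order in the IAO basis, by charge the IAO charge.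

Where on the path does the transition state lie? The transition state is reached at 40% of the stretch of the path in which the bonds change.

How high is the barrier? The climb comes out as a barrier of 8.3 kcal/mol at B3LYP-D3(BJ)/def2-SVP in the gas phase, in electronic energy, above the complex of the two partners. Beside it stands a barrier of 7.6 kcal/mol at ωB97M-V/def2-TZVP//B3LYP-D3(BJ)/def2-SVP in the gas phase, in electronic energy, above the complex of the two partners.

How far have the two forming bonds come in bond order at the transition state? At the transition state the two forming bonds stand, on average, at 28% of their change in bond order; under 40% counts as early and over 60% as late, so it is early; the per cent of the stretch measures something else, the place on the way.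

The bonds to read next are C6-C7 and C5-C8. At 51% of the stretch of the path in which the bonds change, the electronic energy at B3LYP-D3(BJ)/def2-SVP in the gas phase is 6.6 kcal/mol above the complex of the two partners, with C6-C7 at 2.35 Å (bond order 0.39), C5-C8 at 2.18 Å (0.48).

Then the same two, C6-C7 and C5-C8, are read once more. At 98% of that stretch the energy is -36.4 kcal/mol, with C6-C7 at 1.72 Å (bond order 0.90), C5-C8 at 1.62 Å (0.94).

The point at 98% of that stretch is not the path's end: its energy stands 16.2 kcal/mol above the minimum at the product end of the path. The path as a whole has a reaction energy of -52.6 kcal/mol at B3LYP-D3(BJ)/def2-SVP in the gas phase, in electronic energy, between the minima at the two ends of the path. For steps of this kind the more reliable ωB97M-V/def2-TZVP puts the reaction energy about 9 kcal/mol lower than B3LYP-D3(BJ)/def2-SVP does, which would make it about -62 kcal/mol for this step.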